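The alkene `C/[CH:5]=[CH:9]\C1OCCO1` has a cis double bond between two carbons, each bonded to one hydrogen and one further group. C5 bears a methyl group. C9 bears the ring carbon of a dioxolane, a ring of five atoms in which two oxygens flank that carbon. The partner, `[N-:7]=[N+:2]=[O:8]`, is nitrous oxide, a chain of three atoms with N2 in the middle, N7 at one terminus and O8 at the other. The formal charges stand on N7, negative, and on N2, positive. Both termini can bond to an alkene carbon, and two orientations are open to the same pair of molecules.

Path 1 is drawn as `[N-:7]=[N+:2]=[O:8].C/[CH:5]=[CH:9]\C1OCCO1>>C[C@H:5]1[O:8][N:2]=[N:7][C@H:9]1C1OCCO1`. Path 2 is drawn as `[N-:7]=[N+:2]=[O:8].C/[CH:5]=[CH:9]\C1OCCO1>>C[C@H:5]1[N:7]=[N:2][O:8][C@H:9]1C1OCCO1`. On path 1, O8-C5 and N7-C9 form. On path 2, O8-C9 and N7-C5 form. On both paths, C5-C9 drops to a single bond and O8-N2 drops to a single bond. Each path closes a new ring of five atoms, and the methyl group and the dioxolane ring stay on it as substituents. In the product of path 1 the ring runs C5, O8, N2, N7, C9. In the product of path 2 it runs C5, N7, N2, O8, C9. The products are therefore `C[C@H]1ON=N[C@H]1C1OCCO1`, with oxygen on the methyl-bearing carbon, and `C[C@H]1N=NO[C@H]1C1OCCO1`, with oxygen on the carbon that bears the dioxolane. The question is how high the barrier lies on each path.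

From these structures alone, one would expect the two termini of the dipole to play different parts. The forecaster reasoned that N7 would be the nucleophilic end and that O8 would be the electrophilic end, which is probably mistaken, since in nitrous oxide the terminal nitrogen is usually the electrophilic end and the oxygen the nucleophilic one. It reasoned that the methyl group on C5 would push electron density toward the carbon remote from it. The forecaster judged that C9 would then be the more nucleophilic carbon and that C5 would build positive character as the ring began to close. The forecaster thought that the dioxolane carbon would be only mildly withdrawing and that it would do little to counter the methyl group. The forecaster argued that C9 would be the carbon best suited to pair with N7 and that O8 would go to C5, though on its own premises this runs polarity matching backwards, since a nucleophilic atom pairs best with an electrophilic one. The forecaster expected that path 1 would have the lower barrier.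

The setting, unless another is named: electronic energy, ωB97M-V/def2-TZVP//B3LYP-D3(BJ)/def2-SVP, the gas phase, with a barrier measured from the separated molecules. The blind forecast that path 1 would have the lower barrier does not hold: the barrier in electronic energy above the separated molecules at ωB97M-V/def2-TZVP//B3LYP-D3(BJ)/def2-SVP in the gas phase on path 2, 28.0 kcal/mol, and that on path 1, 27.4 kcal/mol, are about the same.

The geometries of the two saddle points come next. Each saddle point holds the reacting atoms in a ring of five atoms. The forming contacts in the first structure come to O8-C5 at 2.11 Å and N7-C9 at 2.03 Å at the transition state of path 1. The rival structure has O8-C9 at 2.10 Å and N7-C5 at 2.02 Å at the transition state of path 2. For what comes next, by bond order is meant the Wiberg bond order in the IAO basis, by charge the IAO charge, at B3LYP-D3(BJ)/def2-SVP. On how far each path has come at these points, the transition state is early in both paths.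

The energies of the two saddle points can now be set side by side. Between the two, the barrier in electronic energy above the separated molecules at ωB97M-V/def2-TZVP//B3LYP-D3(BJ)/def2-SVP in the gas phase of path 1 and that of path 2 lie 0.6 kcal/mol apart, which counts as about the same. Path 1 and path 2 lie too close to name a winner.

The charges on the two alkene carbons are the next thing to compare. The computed structures have C5 with a charge of -0.05 e at the transition state of path 1 and C9 with a charge of -0.15 e. Across the fork stand C5 with a charge of -0.11 e at the transition state of path 2 and C9 with a charge of -0.10 e. Turning to the termini of the nitrous oxide unit, the two paths are about the same in the charge on O8 and the charge on N7, all at the transition state.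

At the product end of the two paths, the reaction energy in electronic energy between the separate, relaxed molecules of the two sides at ωB97M-V/def2-TZVP//B3LYP-D3(BJ)/def2-SVP in the gas phase on path 2, -15.6 kcal/mol, and that on path 1, -14.8 kcal/mol, are about the same. For a second reading of the barriers, the barrier in electronic energy above the separated molecules at B3LYP-D3(BJ)/def2-SVP in the gas phase on path 2, 21.4 kcal/mol, and that on path 1, 20.8 kcal/mol, are about the same.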